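`C/[N+:6]([O-:7])=[CH:4]/C#N.CS(=O)(=O)[C:3]#[N:5]`

Let's put the bonds on the board, atom by atom. Two new bonds have to be made, C4-N5 and O7-C3, and no bond is drawn as breaking. C4-N6 drops to a single bond. N5-C3 is drawn as a triple bond on the left and as a double bond on the right.

Here is the whole change as drawn: `C/[N+:6]([O-:7])=[CH:4]/C#N.CS(=O)(=O)[C:3]#[N:5]>>CS(=O)(=O)[C:3]1=[N:5][C@@H:4](C#N)[N:6](C)[O:7]1`. As drawn, from left to right, this step is a 1,3-dipolar cycloaddition of a nitrone to a nitrile.

We read the left side slowly. In the first molecule, C4 carries a hydrogen and the cyano group and stands in a double bond to N6. N6 carries the methyl group and a formal positive charge, and O7, bonded to N6, carries a formal negative charge. In the second molecule, C3 is bonded to the sulfur of the methylsulfonyl group and to N5. On the right, those two formal charges are gone. The drawn product holds a ring of five atoms. Going round it we pass C3, N5, C4, N6 and O7, and then we are back at C3. C3 still carries the methylsulfonyl group, and C4 still carries the cyano group.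

We want two things from the calculation: the place of the summit on the path and its height. First we agree on our terms. Unless something else is named, an energy here is an electronic energy at B3LYP-D3(BJ)/def2-SVP in the gas phase, and a barrier is counted from the complex of the two partners. The bond orders are of Wiberg's kind, in the IAO basis and the charges are IAO charges.

We walk the computed path from the reactant end with C4-N5 and O7-C3 in view: at 3% of the stretch of the path in which the bonds change the electronic energy at B3LYP-D3(BJ)/def2-SVP in the gas phase is 6.1 kcal/mol above the complex of the two partners, with C4-N5 at 2.62 Å (bond order 0.05), O7-C3 at 2.35 Å (0.09).

Where does the transition state lie? The transition state lies at 53% of the stretch of the path in which the bonds change.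

What do C4-N5 and O7-C3 look like at that saddle point? At 53% of the stretch of the path in which the bonds change the electronic energy at B3LYP-D3(BJ)/def2-SVP in the gas phase is 19.6 kcal/mol above the complex of the two partners, with C4-N5 at 2.13 Å (bond order 0.35), O7-C3 at 1.76 Å (0.52).

How far have the two forming bonds come there, judged by their bond orders? The two forming bonds have made 41% of their change in bond order at the transition state, on average: by that measure (under 40% early, over 60% late) it is central; where it lies on the way, in per cent of the stretch, is another measure.

How high is the climb? The calculation gives a barrier in electronic energy above the complex of the two partners at B3LYP-D3(BJ)/def2-SVP in the gas phase that comes to 19.6 kcal/mol. Right beside that barrier we place a barrier in electronic energy above the complex of the two partners at ωB97M-V/def2-TZVP//B3LYP-D3(BJ)/def2-SVP in the gas phase that comes to 19.8 kcal/mol.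

The path runs in one stage.

We walk on and read C4-N5 and O7-C3 again: at 99% of the stretch of the path in which the bonds change the electronic energy at B3LYP-D3(BJ)/def2-SVP in the gas phase is 4.9 kcal/mol below the complex of the two partners, with C4-N5 at 1.53 Å (bond order 0.91), O7-C3 at 1.37 Å (1.03).

At 99% of that stretch the path is not yet at its end: the energy there lies 6.3 kcal/mol above the minimum at the product end of the path. The calculation finds a reaction energy of -11.2 kcal/mol in electronic energy between the minima at the two ends of the path at B3LYP-D3(BJ)/def2-SVP in the gas phase.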